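Start at the two neighbouring ring carbons in `CC(=O)[C@:7]1([Se@@:8](C)=[O:2])CCCC[CH2:1]1>>CC(=O)[C:7]1=[CH:1]CCCC1.C[Se:8][OH:2]`: C7 carries an acetyl group and a selenium atom, Se8, and C1 is a methylene carbon with H1 as one of its two hydrogens. The step drawn here, read from left to right, is a selenoxide syn elimination. The reactant `CC(=O)C1([Se@@](C)=O)CCCCC1` has a ring of six carbons. Se8 bears a methyl group and a doubly bonded oxygen, O2. At the transition state, C1, H1, O2, Se8 and C7 form a ring of five atoms, and the acetyl group is s-cis. Two molecules stand on the product side. One is `CC(=O)[C:7]1=[CH:1]CCCC1`, a cyclohexene with the acetyl group on C7, one end of its ring double bond. The other is `C[Se:8][OH:2]`, a small selenium molecule in which Se8 bears the methyl group and a single bond to O2, and O2 bears the former H1. The new bond is H1-O2: H1 passes from C1 to O2. The two bonds that break are H1-C1 and C7-Se8, and the second of these takes the selenium off the ring. C1-C7 rises to a double bond, and Se8-O2 drops to a single bond. Reaction energies are differences between the separate, relaxed molecules of the two sides; the two levels differ in how the energy is computed, not in the structures: the geometries are those of B3LYP-D3(BJ)/def2-SVP; the energies are electronic, in the gas phase. From M06-2X/def2-TZVP to ωB97M-V/def2-TZVP this step's reaction energy goes from -0.2 kcal/mol to 1.0 kcal/mol; the shift is +1.2 kcal/mol; so the reaction energy changes sign with the level. Within the class, over 99 counted steps, the median shift is +1.0 kcal/mol and eight of ten fall between +0.6 kcal/mol and +1.4 kcal/mol; among those counted, this step lies inside that span. For a further step of this class, add 1.0 kcal/mol to its reaction energy at M06-2X/def2-TZVP to estimate the one at ωB97M-V/def2-TZVP, give or take 0.4 kcal/mol, that span's farthest reach from its median; what the margin covers is the shift's spread among the counted steps, not the error of either level. On this step: -0.2 kcal/mol plus 1.0 kcal/mol gives 0.8 kcal/mol; at ωB97M-V/def2-TZVP the calculation gives 1.0 kcal/mol; the difference, 0.2 kcal/mol, is inside the margin.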